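`C[N+:1]([B-:3](F)(F)[CH2:8][CH:7]=[CH2:2])=[CH2:5]`

How high is the barrier of the following step, and what margin belongs on a further step of its class? At the saddle point, the ring of atoms in which the bonds change is a boat of six reacting atoms, N1, B3, C8, C7, C2 and C5, and the reaction as drawn is `C[N+:1]([B-:3](F)(F)[CH2:8][CH:7]=[CH2:2])=[CH2:5]>>C[N:1]([B:3](F)F)[CH2:5][CH2:2][CH:7]=[CH2:8]`. The step drawn here, read from left to right, is a transfer of the allyl group from boron to the imine carbon within the adduct of an allylborane with an imine, over a ring of six, giving an aminoborane. In the reactant, N1 carries the formal positive charge, a methyl group, a double bond to the methylene C5 and a single bond to B3. B3 carries the formal negative charge, two fluorines and the allyl chain, attached through its methylene C8; C7 is double-bonded to the terminal methylene C2. C2-C5 forms and C8-B3 breaks. C7-C8 rises to a double bond, C2-C7 drops to a single bond, and N1-C5 drops to a single bond. The product is neutral at N1 and at B3, and C5 now bears the chain of C2, C7 and C8, ending in a terminal methylene. Harmonic frequencies, geometries and energies all come from B3LYP-D3(BJ)/def2-SVP; an ideal gas, 1 atm, 298.15 K; both barriers are heights above the reactant at its lowest located minimum; throughout this class one molecule passes through the saddle point. A free energy of activation holds more than the electronic barrier: the changes in zero-point energy and thermal enthalpy, and the entropy change times minus the temperature. This step has an electronic barrier of 11.4 kcal/mol; in free energy it stands at 12.9 kcal/mol: a correction of +1.5 kcal/mol. With 192 of the class's steps counted the median correction is +1.6 kcal/mol; four in five range from +1.0 kcal/mol to +2.4 kcal/mol; the step told here lies inside that range. For a further step of the class: its electronic barrier plus 1.6 kcal/mol, margin 0.8 kcal/mol: enough in at least four of five counted steps. Applied here the rule yields 13.0 kcal/mol, the calculation 12.9 kcal/mol; that leaves 0.1 kcal/mol, which is inside the margin.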